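`Clc1ccc([C:7](=[CH2:8])[N-:2][N+:1]#[C:4]c2ccccc2)cc1`

Making and breaking here concern C4-C8, N2-C7, C4-N1 and C7-C8, the four bonds to read off the reaction `Clc1ccc([C:7](=[CH2:8])[N-:2][N+:1]#[C:4]c2ccccc2)cc1>>Clc1ccc([C:7]2=[N:2][N:1]=[C:4](c3ccccc3)[CH2:8]2)cc1`. The step drawn here, read from left to right, is a 1,5-electrocyclisation of an N-vinyl nitrile imine.

The reactant is an open chain of five atoms, C8, C7, N2, N1 and C4, with a formal positive charge on N1 and a formal negative charge on N2. C8 is the terminal methylene carbon: it bears two hydrogens and is doubly bonded to C7. C7 carries a phenyl ring with a chlorine atom para to the point of attachment, and a single bond links C7 to N2. The two nitrogen atoms are joined by a single bond, which they retain in the product. At the other end of the chain, N1 is triply bonded to C4, and C4 carries an unsubstituted phenyl ring. The two chain ends, C8 and C4, are the atoms that have to meet. C4-C8 forms as the new bond between them. C7-C8 drops to a single bond, N2-C7 rises to a double bond, and C4-N1 drops from a triple to a double bond. The product is a neutral five-membered ring with two carbon-nitrogen double bonds. Its methylene carbon, C8, retains both hydrogens and stands between C4 and C7, which still bear the phenyl and the chlorophenyl ring respectively.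

Both barriers are electronic energies in the gas phase, counted from the reactant at its lowest located minimum, on geometries from B3LYP-D3(BJ)/def2-SVP. This step's barrier reads 16.0 kcal/mol at B3LYP-D3(BJ)/def2-SVP and 12.9 kcal/mol at ωB97M-V/def2-TZVP, a move by -3.1 kcal/mol. For that change the class's median is -3.4 kcal/mol over 100 steps computed alike; eight of ten lie between -4.6 kcal/mol and -2.9 kcal/mol; this step lies inside that span. The barrier at B3LYP-D3(BJ)/def2-SVP with the class's median added came within 1.2 kcal/mol of the barrier at ωB97M-V/def2-TZVP in eight of ten or more of these steps: allow for as much on a next step of the class. For this step too the sum came within the allowance: 12.6 kcal/mol, 0.3 kcal/mol from its barrier at ωB97M-V/def2-TZVP; taken as it is, the barrier at B3LYP-D3(BJ)/def2-SVP misses that at ωB97M-V/def2-TZVP by 3.1 kcal/mol; this step is itself among the 100 steps counted.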